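A: In `Fc1c(F)c(F)c([C:2]2=[CH:4][C@@H:6]3O[C@H:3]2[CH:8]=[CH:1]3)c(F)c1F>>Fc1c(F)c(F)c(-[c:2]2[cH:4][cH:6]o[cH:3]2)c(F)c1F.[CH:1]#[CH:8]` the bonds to account for are C6-C1 and C3-C8: both break, and no bond forms.

B: What do those four carbons do in the reactant?

A: C6 and C3 are the two bridgehead carbons, and each is bound to the bridging oxygen. C1 and C8 form the unsubstituted two-carbon bridge, with C1 on C6 and C8 on C3. The third bridge is the double bond C4-C2, and C2 carries the pentafluorophenyl ring.

B: So which fragment leaves?

A: C1 and C8 leave with their hydrogens as acetylene, `[CH:1]#[CH:8]`. C8-C1, a double bond as drawn, ends as a triple bond.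

B: And what remains?

A: The five-membered ring of C2, C4, C6, C3 and the oxygen stays closed and becomes the furan `Fc1c(F)c(F)c(-[c:2]2[cH:4][cH:6]o[cH:3]2)c(F)c1F`, with the pentafluorophenyl ring on C2.

B: How do the bonds of that ring change as drawn?

A: C6-C4 rises to a double bond, C2-C3 rises to a double bond, and C4-C2 drops to a single bond.

B: Does the oxygen change its neighbours?

A: It keeps both of its carbon-oxygen bonds, to C6 and to C3. The five fluorines and the bond from C2 to the aryl ring also stand the same on both sides of the arrow.

B: And read backward?

A: Read backward, the step joins C1 to C6 and C8 to C3, a furan adding across an alkyne.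

B: How high is the saddle point for this loss of acetylene?

A: Energies are electronic, at B3LYP-D3(BJ)/def2-SVP; the barrier is counted from the minimum at the reactant end of the path; each number in a solvent rests on single points at the gas-phase geometries and is set against the gas phase; 0.5 kcal/mol or less counts as about the same. The calculation finds a barrier of 36.6 kcal/mol in the gas phase.

B: In acetonitrile the conductor-like model raises the barrier by 0.3 kcal/mol and SMD raises it by 1.4 kcal/mol: the first counts as about the same as in the gas phase.

A: In toluene the conductor-like model raises the barrier by 0.2 kcal/mol and SMD raises it by 1.6 kcal/mol: the first counts as about the same as in the gas phase.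

B: Acetonitrile and toluene leave the barrier about where the other does, 0.1 kcal/mol apart, both in the conductor-like model.

A: By charge is meant the IAO charge. The labelled atoms are the six carbons of the bicyclic core as drawn, namely C1 and C8 of the unsubstituted bridge, C3 and C6 at the bridgeheads, C2 with the aryl ring and C4 next to it; at them C6-C1 and C3-C8 break, C6-C4 and C2-C3 rise to double bonds, C4-C2 drops to a single bond, and C8-C1 ends as a triple bond. At the transition state the labelled atoms bear 0.11 e more charge, signs aside, than at the reactant end of the path.

B: In every 100 steps computed alike whose labelled atoms bear over 0.10 e more charge, signs aside, at the transition state, acetonitrile in the conductor-like model lowers the barrier in 62, raises it in 17 and leaves it about the same in 21: this step belongs to the 21 with about the same barrier; in SMD acetonitrile raises this step's barrier.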